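`C[Si](C)(C)C[C:7](/[CH:4]=[CH:8]\[O:9][C:6](C)=O)=[O:3]`

The acetyl group of this enol ester sits on O9, and O9 sits on C8. C8 carries a double bond to C4, and C4 is joined to the ketone carbon C7, which bears O3 and a trimethylsilylmethyl group. The step as drawn is `C[Si](C)(C)C[C:7](/[CH:4]=[CH:8]\[O:9][C:6](C)=O)=[O:3]>>C[Si](C)(C)C/[C:7](=[CH:4]/[CH:8]=[O:9])[O:3][C:6](C)=O`. The step drawn here, read from left to right, is a 1,5-shift of an acyl group between the two oxygens of an enol ester of a 1,3-dicarbonyl compound. Read from the drawing, O3-C6 forms and O9-C6 breaks in the same step. C7-C4 rises to a double bond, and C8-O9 rises to a double bond; O3-C7 drops to a single bond, and C4-C8 drops to a single bond. The acetyl group ends on O3, and C8 ends as an aldehyde carbon.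

How high is the saddle point that links the two ends? Which quantity does the word barrier stand for, and from which zero is it counted? Where does the step end, measured from its start?

Throughout, energies are given in electronic energy at ωB97M-V/def2-TZVP//B3LYP-D3(BJ)/def2-SVP in the gas phase, unless something else is named, and a barrier is counted from the reactant at its lowest located minimum. On that footing the step has a barrier of 14.6 kcal/mol in electronic energy above the reactant at its lowest located minimum at ωB97M-V/def2-TZVP//B3LYP-D3(BJ)/def2-SVP in the gas phase. Counting zero-point energy, the calculation has a barrier of 13.9 kcal/mol in electronic energy with zero-point energy above the reactant at its lowest located minimum at ωB97M-V/def2-TZVP//B3LYP-D3(BJ)/def2-SVP in the gas phase. Enthalpy comes next, with a barrier of 13.5 kcal/mol in enthalpy above the reactant at its lowest located minimum at ωB97M-V/def2-TZVP//B3LYP-D3(BJ)/def2-SVP in the gas phase.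

The next quantity of activation is the difference between the saddle point and the structure it is reached from, at a fixed temperature, with thermal motion and entropy included. With every vibration treated as harmonic, the step shows a barrier of 14.5 kcal/mol in free energy (harmonic, 1 atm) above the reactant at its lowest located minimum at ωB97M-V/def2-TZVP//B3LYP-D3(BJ)/def2-SVP in the gas phase. The treatment of low modes enters next, giving a barrier of 14.5 kcal/mol in free energy (low modes after Grimme, 1 atm) above the reactant at its lowest located minimum at ωB97M-V/def2-TZVP//B3LYP-D3(BJ)/def2-SVP in the gas phase. A change of standard state in the harmonic treatment leads to a barrier of 14.5 kcal/mol in free energy (harmonic, 1 M) above the reactant at its lowest located minimum at ωB97M-V/def2-TZVP//B3LYP-D3(BJ)/def2-SVP in the gas phase. The same change with the treated low modes leads to a barrier of 14.5 kcal/mol in free energy (low modes after Grimme, 1 M) above the reactant at its lowest located minimum at ωB97M-V/def2-TZVP//B3LYP-D3(BJ)/def2-SVP in the gas phase.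

This is a step of one molecule, which has no separated partners to count from. Every figure so far starts from the zero that the convention above names. The minimum at the reactant end of the path offers a zero of its own, and from it comes a barrier of 14.6 kcal/mol in electronic energy above the minimum at the reactant end of the path at ωB97M-V/def2-TZVP//B3LYP-D3(BJ)/def2-SVP in the gas phase.

The step ends with a 1.9 kcal/mol reaction energy in electronic energy between the minima at the two ends of the path at ωB97M-V/def2-TZVP//B3LYP-D3(BJ)/def2-SVP in the gas phase. The step also shows a 1.0 kcal/mol reaction energy in electronic energy between the minima at the two ends of the path at B3LYP-D3(BJ)/def2-SVP in the gas phase.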